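Which way round does this nitrone add to this fluorinated alkene, and how high is each barrier? Let us take it slowly, beginning with the drawings.

The nitrone is `CC/[CH:5]=[N+:8](/C)[O-:6]` and the alkene is `C[C:4](C(F)(F)F)=[CH2:7]`. In the nitrone, C5 carries an ethyl group and one hydrogen and is double-bonded to N8. N8 carries a methyl group and the formal positive charge, and its neighbour O6 carries the formal negative charge. In the alkene, C4 carries a methyl group and a trifluoromethyl group, while C7 is a bare methylene end. One end of that double bond bears two groups, and the other bears only hydrogens.

Two new bonds must form, and the product is a five-membered ring holding C5, N8, O6, C7 and C4. On either way of adding, C5-N8 and C4-C7 each drops to a single bond. The fork lies in which alkene carbon meets which end of the dipole. In one orientation C5-C4 and O6-C7 form, as in `CC/[CH:5]=[N+:8](/C)[O-:6].C[C:4](C(F)(F)F)=[CH2:7]>>CC[C@@H:5]1[N:8](C)[O:6][CH2:7][C@:4]1(C)C(F)(F)F`. These are the paths with the substituted carbon at carbon. In the other orientation C5-C7 and O6-C4 form, as in `CC/[CH:5]=[N+:8](/C)[O-:6].C[C:4](C(F)(F)F)=[CH2:7]>>CC[C@H:5]1[N:8](C)[O:6][C@@:4](C)(C(F)(F)F)[CH2:7]1`. These are the paths with the substituted carbon at oxygen. Each orientation goes by two names, endo and exo, with the same bonds forming. With the substituted carbon at carbon, the endo path gives `CC[C@@H]1N(C)OC[C@]1(C)C(F)(F)F` and the exo path gives `CC[C@H]1N(C)OC[C@]1(C)C(F)(F)F`. With the substituted carbon at oxygen, the endo path gives `CC[C@@H]1C[C@](C)(C(F)(F)F)ON1C` and the exo path gives `CC[C@H]1C[C@](C)(C(F)(F)F)ON1C`. That makes four paths from one pair of starting molecules.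

What would one expect from the structures alone? The forecaster reasoned that the partner of C5 would matter most. It argued that forcing C5, with its ethyl group, onto the substituted C4 would be costly. It thought that bonding C5 to the bare methylene C7 would cost nothing and would let the small oxygen end take the substituted carbon. The forecaster expected that both paths with the substituted carbon at oxygen would lie below both paths with it at carbon. Within each orientation the forecaster expected that exo would lie below endo; it reasoned that the fluorine lone pairs would repel the oxygen and nitrogen of the dipole in the endo form.

Energies are given in electronic energy at ωB97M-V/def2-TZVP//B3LYP-D3(BJ)/def2-SVP in the gas phase and a barrier is counted from the separated molecules, unless something else is named. On the four barriers, the blind forecast that the barriers would rise in the order the exo substituted carbon at oxygen path, the endo substituted carbon at oxygen path, the exo substituted carbon at carbon path and the endo substituted carbon at carbon path holds as far as the calculation tells them apart: in rising order of the barrier in electronic energy above the separated molecules at ωB97M-V/def2-TZVP//B3LYP-D3(BJ)/def2-SVP in the gas phase: the exo substituted carbon at oxygen path, 12.5 kcal/mol; the endo substituted carbon at oxygen path, 14.0 kcal/mol, and the exo substituted carbon at carbon path, 14.9 kcal/mol, about the same; the endo substituted carbon at carbon path, 16.8 kcal/mol.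

Now take the two paths with the substituted carbon at oxygen. The exo substituted carbon at oxygen path is favoured over the endo substituted carbon at oxygen path, of the paths computed. For that pair, the barrier in electronic energy above the separated molecules at ωB97M-V/def2-TZVP//B3LYP-D3(BJ)/def2-SVP in the gas phase of the endo substituted carbon at oxygen path lies 1.5 kcal/mol above that of the exo substituted carbon at oxygen path. Across the two orientations, the barrier in electronic energy above the separated molecules at ωB97M-V/def2-TZVP//B3LYP-D3(BJ)/def2-SVP in the gas phase of the exo substituted carbon at carbon path lies 2.4 kcal/mol above that of the exo substituted carbon at oxygen path.

What do the saddle points themselves look like? The charges are IAO charges and the bond orders are of Wiberg's kind, in the IAO basis, at B3LYP-D3(BJ)/def2-SVP. Start with the two paths that put C4 on O6. The saddle point of the exo path has 2.14 Å for C5-C7 and 2.16 Å for O6-C4 at the transition state of the exo substituted carbon at oxygen path, and the transition state of the exo substituted carbon at oxygen path is early. The saddle point of the endo path has 2.16 Å for C5-C7 and 2.15 Å for O6-C4 at the transition state of the endo substituted carbon at oxygen path, and the transition state of the endo substituted carbon at oxygen path is early.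

Turn now to the two paths that put C4 on C5. The exo structure has 2.26 Å for C5-C4 and 1.98 Å for O6-C7 at the transition state of the exo substituted carbon at carbon path, and the transition state of the exo substituted carbon at carbon path is central. The endo structure comes with 2.24 Å for C5-C4 and 2.00 Å for O6-C7 at the transition state of the endo substituted carbon at carbon path, and the transition state of the endo substituted carbon at carbon path is central. For the two forming bonds of this last structure, O6-C7 and C5-C4 are about equally far along at the transition state of the endo substituted carbon at carbon path.

How do the two alkene carbons look in charge? With the substituted carbon at oxygen, the exo saddle point carries a charge of 0.01 e on C4 at the transition state of the exo substituted carbon at oxygen path and a charge of -0.32 e on C7. With the substituted carbon at carbon, the exo saddle point carries a charge of -0.11 e on C4 at the transition state of the exo substituted carbon at carbon path and a charge of -0.19 e on C7.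

Last come the products themselves. For the four rings, in rising order of the reaction energy in electronic energy between the separate, relaxed molecules of the two sides at ωB97M-V/def2-TZVP//B3LYP-D3(BJ)/def2-SVP in the gas phase: the exo substituted carbon at oxygen path, -33.9 kcal/mol, and the endo substituted carbon at oxygen path, -33.2 kcal/mol, about the same; the exo substituted carbon at carbon path, -30.9 kcal/mol; the endo substituted carbon at carbon path, -28.4 kcal/mol.

Does the reaction energy go along with the barrier here?

Among the four paths, in every pair that differs in both, the lower barrier in electronic energy above the separated molecules at ωB97M-V/def2-TZVP//B3LYP-D3(BJ)/def2-SVP in the gas phase goes with the lower reaction energy between the separate, relaxed molecules of the two sides; in one further pair the barrier differs though the reaction energy does not. The calculated paths are named endo and exo by the alkene's methyl group. The more usual naming goes by its trifluoromethyl group, and swaps the two words. So wherever the forecast reasons from that group, its exo is the path called endo in the results, and its endo the path called exo, and the verdicts on it should be read with that swap.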